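`[CH2:7]=[O+:5][O-:1].c1cc([CH:9]=[CH2:6])ccn1>>c1cc([C@H:9]2[O:1][O:5][CH2:7][CH2:6]2)ccn1`

`[CH2:7]=[O+:5][O-:1].C1CC1[CH:9]=[CH2:6]>>C1CC1[C@H:9]1[O:1][O:5][CH2:7][CH2:6]1`

The pair shown is made of two reactions of a single class: from left to right as drawn, a 1,3-dipolar cycloaddition of a carbonyl oxide to an alkene each time.

Single change: the 4-pyridyl member has a 4-pyridyl group on C9 where the cyclopropyl member has a cyclopropyl group. On the left-hand side of each stand two molecules. One is the carbonyl oxide: C7 is a methylene carbon doubly bonded to O5, and O5 is bonded to O1, with a formal plus charge on O5 and a formal minus charge on O1. The other is the alkene, with C9 doubly bonded to the terminal methylene carbon C6. On the right-hand side stands one neutral molecule, a saturated five-membered ring running C9, O1, O5, C7, C6 and back to C9. Two bonds form, C7-C6 and O1-C9. C7-O5 drops to a single bond, and so does C6-C9, so both double bonds are gone and the formal charges with them. The group sits on C9 on both sides: in the 4-pyridyl member it is attached through the ring carbon opposite the ring nitrogen, in the cyclopropyl member through one carbon of the three-membered ring. That places it directly on an atom whose bonds change, and on the right-hand side C9 is a ring carbon bonded to O1.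

Right-hand side less left-hand side, taken between the separate, relaxed molecules of the two sides: that is either member's reaction energy; lower means more negative or less positive, and a lower member is named only where the two differ by more than 1.0 kcal/mol; the four reaction energies are electronic energies, computed for the gas phase; at neither level is a structure relaxed again: reactants and products stand as optimised at B3LYP-D3(BJ)/def2-SVP.

At B3LYP-D3(BJ)/def2-SVP the reaction energy of the 4-pyridyl member is -66.0 kcal/mol and that of the cyclopropyl member -69.2 kcal/mol; the difference comes to 3.2 kcal/mol, and the lower value belongs to the cyclopropyl member.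

For the reaction energy at B3LYP-D3(BJ)/def2-TZVP the calculation returns -59.3 kcal/mol for the 4-pyridyl member and -61.4 kcal/mol for the cyclopropyl member; the two differ by 2.1 kcal/mol, with the cyclopropyl member the lower.

Subtracting the 4-pyridyl member's reaction energy from the cyclopropyl member's gives the energy of a formal exchange: the cyclopropyl member's reaction forwards, the 4-pyridyl member's backwards.

On going from B3LYP-D3(BJ)/def2-SVP to B3LYP-D3(BJ)/def2-TZVP the reaction energy of the 4-pyridyl member shifts by +6.7 kcal/mol, the one of the cyclopropyl member by +7.8 kcal/mol; the difference between the two changes by 1.1 kcal/mol, from -3.2 kcal/mol to -2.1 kcal/mol.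

For this class the count runs over 196 pairs, which draw on 175 reactions: one reaction energy shifts by 6.9 kcal/mol and a pair's difference by 0.4 kcal/mol (median sizes); in eight pairs out of ten the difference changes by 0.9 kcal/mol at most; of 136 pairs with a lower member at B3LYP-D3(BJ)/def2-SVP, that member is still the lower at B3LYP-D3(BJ)/def2-TZVP in 126, the other one in none, and the call is too close in 10; that count includes this pair.

If a further pair from the class is to be judged, estimate the difference at B3LYP-D3(BJ)/def2-TZVP by the one at B3LYP-D3(BJ)/def2-SVP; eight times out of ten the two lie within 0.9 kcal/mol; in 126 of the 136 ranked pairs the lower member stays the same; single reaction energies are shifted at least twice as much, 6.9 kcal/mol against 0.4 kcal/mol in the median; the 0.9 kcal/mol reflects how the differences scatter, not how accurate either level is.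

This pair's own difference changes by 1.1 kcal/mol between the two settings, outside the rule's 0.9 kcal/mol; at B3LYP-D3(BJ)/def2-SVP as at B3LYP-D3(BJ)/def2-TZVP, the lower reaction energy belongs to the cyclopropyl member.

How often such an estimate holds was counted on some computed cases of the class; for further cases it may hold less often.

B3LYP-D3(BJ)/def2-TZVP puts the reaction energies too high: on the same geometries ωB97M-V/def2-TZVP gives -70.4 kcal/mol for the 4-pyridyl member and -72.0 kcal/mol for the cyclopropyl member.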